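Both reactions hand two hydrogens from an ethyl group to acetylene. In `CC(N)(O)[CH2:4][CH3:9].[CH:6]#[CH:5]>>CC(N)(O)[CH:4]=[CH2:9].[CH2:6]=[CH2:5]` the ethyl carbons are C4 and C9: C4 gives H4 to C5, C9 gives H9 to C6. Read off the drawings, C5-H4 and C6-H9 form, C4-H4 and H9-C9 break, C4-C9 rises to a double bond, and C5-C6 drops to a double bond. The six reacting atoms make a ring of six at the transition state.

What varies is the group on C4. In one member, `[CH3:9][CH2:4]C(C)(N)O`, C4 carries a saturated carbon that bears a methyl, an amino and a hydroxyl group. In the other, `[H]/N=C(\C)[CH2:4][CH3:9]`, C4 carries a carbon that is doubly bonded to nitrogen and bears a methyl group. The changed group stands directly on an atom that gives up a hydrogen and next to the new double bond; in the product `[H]/N=C(\C)[CH:4]=[CH2:9]` that new double bond sits beside the imine double bond. C9 is one atom further out, and acetylene is the same in both.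

What does the swap do to the barrier? Does the hydrogen on C4 behave differently from the one on C9? Where does each step end in energy?

A word on conventions: unless something else is named, an energy here is an electronic energy at B3LYP-D3/TZVP in the gas phase, and a barrier is counted from the separate reactants, each as the data set optimised it on its own. The energies are the RGD1 data set's own, at B3LYP-D3/TZVP; the set assigned each saddle point to its reaction with a trained classifier and reports no path followed from any of them at a DFT level; bond orders and charges are ours, at B3LYP-D3(BJ)/def2-SVP on the data set's geometries. For the barrier, going from the 1-amino-1-hydroxyethyl member to the 1-iminoethyl member lowers the barrier in electronic energy at B3LYP-D3/TZVP in the gas phase (above the separate reactants, each as the data set optimised it on its own) by 1.3 kcal/mol, from 41.7 kcal/mol to 40.4 kcal/mol.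

Now the two saddle points, with the note that by bond order is meant the Wiberg bond order in the IAO basis, by charge the IAO charge, at B3LYP-D3(BJ)/def2-SVP on the data set's geometries. The group stands on C4. The bond to ask about at once is C4-H4, and with it the bond that takes up the same hydrogen. In the saturated case, C4-H4 and C5-H4 are about equally far along at the transition state of the 1-amino-1-hydroxyethyl member. In the imine case, C4-H4 and C5-H4 are about equally far along at the transition state of the 1-iminoethyl member.

Next comes the other hydrogen, H9, on the outer carbon. Here at the transition state of the 1-amino-1-hydroxyethyl member, H9-C9 and C6-H9 are about equally far along, and C9-H9 and C6-H9 are about equally far along at the transition state of the 1-iminoethyl member.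

How do the two hydrogen transfers stand against each other within one ring? For the amino alcohol the calculation has an answer: C4-H4 and H9-C9 are about equally far along at the transition state of the 1-amino-1-hydroxyethyl member, and C5-H4 and C6-H9 are about equally far along at the transition state of the 1-amino-1-hydroxyethyl member.

How evenly do all the bonds change? On this measure, the synchronicity at the transition state of the 1-amino-1-hydroxyethyl member, 0.99, is larger than that at the transition state of the 1-iminoethyl member, 0.88.

On the position of the saddle point, the transition state is central in both members. Beyond that, the two members are about the same in the mean share of their change in bond order that the four forming and breaking bonds have made, the charge on H4, the charge on C4, the charge on C9, the charge on H9 and the charge on C5, all at the transition state. The acetylene carbon that receives H9 is reported separately: the computed structures show C6 with a charge of -0.24 e at the transition state of the 1-amino-1-hydroxyethyl member and C6 with a charge of -0.22 e at the transition state of the 1-iminoethyl member.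

Last, the product side, where the two drawings differ in what stands beside the new double bond: the reaction energy in electronic energy at B3LYP-D3/TZVP in the gas phase (between the molecules of the two sides, each as the data set optimised it on its own) for the 1-amino-1-hydroxyethyl member, -12.5 kcal/mol, is higher than that for the 1-iminoethyl member, -16.5 kcal/mol.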